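`[CH2:2]1[C@@H:6]([NH:1]c2c3nc(-c4c(cccc4)Cl)n(c3ncn2)-c2ccc(Cl)cc2)[CH2:8][CH2:4][CH2:3][N:9]1[C:7](=O)[NH:5]CC`

An ethyl urea joins the ring at N9 through C7, which also carries the carbonyl oxygen and N5, and N5 bears the ethyl group. On C6 sits an amino group, N1, which links the ring to a purine bearing chlorophenyl rings. The drawing is `[CH2:2]1[C@@H:6]([NH:1]c2c3nc(-c4c(cccc4)Cl)n(c3ncn2)-c2ccc(Cl)cc2)[CH2:8][CH2:4][CH2:3][N:9]1[C:7](=O)[NH:5]CC`. The moving atoms are the ring C3-C4-C8-C6-C2-N9, closed by the bond between N9 and C3, with C2 lying between N9 and C6. What happens here is a piperidine ring passing out of its chair. In the chair, N1 on C6 is equatorial.

The forecaster began from the ring's makeup, tetrahedral carbons around one nitrogen, and judged N9 flattened by conjugation into the urea carbonyl. A plain six-membered carbon ring served as the yardstick, climbing through a half-chair-like crest and settling some way above its chair, and both figures were trimmed a little, on the reasoning that torsions around N9 were softer, the planar nitrogen already distorting the ring and carrying no hydrogen-eclipsing penalty of the usual kind. The crest was pictured as a flattening of the C4-C8-C6 side with the region around N9 left nearly intact, and eclipsing along C3-C4, C4-C8 and C8-C6 was held to supply most of the cost. The amino-purine group on C6 was expected to pass from its equatorial start to an isoclinal, pseudo-equatorial site in the twist-boat, avoiding serious flagpole contacts and adding only a small penalty at the crest. The urea's strain against the hydrogens on C2 and C3 was taken to change modestly, perhaps easing a little as the ring twisted. The one real stabiliser was sought in the hydrogen on N1, which pointed away from the urea oxygen in the chair but could approach it in the twist-boat and form a hydrogen-bonded contact in the gas phase, pulling the end state down if the conformer relaxed that way. The forecaster granted this contact partial credit and settled on a barrier and an end state somewhat under the plain-ring values.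

The origin of geometries and energies is a neural network potential, OrbMol v2. From the chair the ring passes to a twist-boat. Energies are gas-phase electronic energy, measured from the first minimum. The path between them crosses a saddle point 7.8 kcal/mol above the start. The path began from one starting conformer. Counted from the start, the final form is 2.9 kcal/mol higher. That crest also sets a barrier of 4.9 kcal/mol for the way back. Ring shape and the urea link can be followed along the path. The total pucker of the ring goes from 0.56 Å in the chair to 0.58 Å in the transition state and to 0.77 Å in the twist-boat. The potential imitates ωB97M-V in def2-TZVPD. The angle sum at N9 is about 360° in the chair, 359° in the transition state and about 355° in the twist-boat. The departure from flat about C7-N9 measures about 0° at the saddle. The step ends before the opposite chair, which was not calculated. The forecast can now be set beside the calculation. The guess for the barrier, 9.5 kcal/mol, turned out 1.7 kcal/mol too high. For end minus start the guess was 4.0 kcal/mol, 1.1 kcal/mol too high.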